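`C[CH:9]=[N+:5]=[N-:7].COC[C:3]#[N:4]>>COC[C:3]1=[N:4][N:7]=[N:5][C@H:9]1C`

`C[CH:9]=[N+:5]=[N-:7].CCC[C:3]#[N:4]>>CCC[C:3]1=[N:4][N:7]=[N:5][C@@H:9]1C`

As drawn, from left to right, either reaction is a 1,3-dipolar cycloaddition of a diazo compound to a cyano group.

The single change between the two structures is the group on C3: a methoxymethyl group in the methoxymethyl member, a propyl group in the propyl member. Each group is attached to C3 through a methylene carbon; the next atom along the chain is an oxygen in the methoxymethyl group and a carbon in the propyl group. C3 is the cyano carbon, triple-bonded to N4, and it gains a bond in the reaction, so the changed group sits directly on a reacting atom. The other molecule, the same in both members, is a diazo compound: C9, bearing a methyl group and a hydrogen, is double-bonded to the positively charged N5, which is double-bonded to the negatively charged N7. In both members two bonds form, C9-C3 and N7-N4, and no bond breaks as drawn. C9-N5 drops to a single bond, and C3-N4 becomes a double bond. Each product is a five-membered ring of C3, N4, N7, N5 and C9, with the changed group on C3 and the methyl group on C9.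

A gap is called only where it is larger than 1.0 kcal/mol; for either member a barrier is the height above the separated molecules; one set of geometries, from B3LYP-D3(BJ)/def2-SVP, serves both kinds of energy, and the harmonic frequencies come from there too; the level B3LYP-D3(BJ)/def2-SVP and the gas phase apply to every barrier here; for the free energies every molecule counts as an ideal gas at 1 atm and 298.15 K; two freely moving molecules have become one body at the saddle point, which trades translation and rotation for vibration, and the free energy counts this trade where the electronic energy does not.

In electronic energy one finds a barrier of 11.6 kcal/mol for the methoxymethyl member and of 17.4 kcal/mol for the propyl member; the methoxymethyl member's is the lower by 5.8 kcal/mol.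

For the methoxymethyl member the barrier in free energy is 26.2 kcal/mol, for the propyl member it is 31.0 kcal/mol: the methoxymethyl member has the lower barrier, by 4.8 kcal/mol.

From electronic energy to free energy the methoxymethyl member's barrier moves by +14.6 kcal/mol and the propyl member's by +13.6 kcal/mol; with its sign, as the propyl member's barrier less the methoxymethyl member's, the gap reads +5.8 kcal/mol and then +4.8 kcal/mol: a move of 1.0 kcal/mol.

Over 32 counted pairs, made of 31 reactions of this class, 13.7 kcal/mol is the median size of a barrier's move and 0.7 kcal/mol that of a gap's; eight of ten gaps move by 1.2 kcal/mol or less; counted over the 23 pairs whose gap is called in electronic energy: the same order in free energy in 17, the other order in none, too close to call in 6; this pair is among those counted.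

As for a further pair of this class, the gap in electronic energy stands for the gap in free energy, give or take 1.2 kcal/mol in eight cases of ten; a single barrier is another matter: its median move, 13.7 kcal/mol, is at least twice the gap's, 0.7 kcal/mol; what is counted is what the change of the kind of energy does to a pair's gap, not the error of the harmonic treatment.

This pair's gap moves by 1.0 kcal/mol, within the allowance of 1.2 kcal/mol; the order of the two holds, with the methoxymethyl member the lower in electronic energy as in free energy.

How often such an estimate holds was counted on some computed cases of the class; for further cases it may hold less often.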